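At the reactant end of the path, before any bond has started to change, the five ring carbons are still joined in one ring, and the reaction as drawn runs from that ring to two separate molecules: `COC(=O)[C:6]1=[C:2](Cl)[CH2:7][C:5](=[O:1])[CH2:4]1>>COC(=O)[C:6]([C:2](Cl)=[CH2:7])=[CH2:4].[C-:5]#[O+:1]`. The step drawn here, read from left to right, is a cheletropic loss of carbon monoxide from a cyclic ketone to a diene.

The reactant is a five-membered carbon ring, read round as C6, C2, C7, C5 and C4, with C4 closing back onto C6. C5 is the ketone carbon and bears O1 through a double bond. It stands between two methylene groups, C7 and C4, so each of its two ring bonds runs to a carbon that carries two hydrogens. The opposite side of the ring holds the one carbon-carbon double bond of the ring, C2-C6, and neither C2 nor C6 carries a hydrogen. C2 bears a chlorine atom, and C7 is its methylene neighbour. C6 bears a methyl ester group, attached through the carbonyl carbon of the ester, and C4 is its methylene neighbour. Neither breaking bond has the chlorine atom or the ester group on its own atoms; each group stands one carbon away from a breaking bond.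

Two bonds break in this step, C7-C5 and C4-C5, and these are the two ring bonds of the ketone carbon. No new connection appears between atoms that start apart: every other change is a change of order between atoms already bonded. C7-C2 rises to a double bond, and C6-C4 rises to a double bond. C2-C6 drops to a single bond. C5-O1 rises to a triple bond, and C5 and O1 leave as carbon monoxide, drawn with a formal negative charge on C5 and a formal positive charge on O1. What remains is an open chain of four carbons, C4, C6, C2 and C7, with C4 and C7 as its methylene ends and the single bond C2-C6 at its centre. The chlorine atom stays on C2 and the ester group stays on C6, and the product side holds no ring.

How far a bond has come means the share that it has made of its change in Wiberg bond order between the path's two ends; energies are electronic, at B3LYP-D3(BJ)/def2-SVP, in the gas phase, counted from the minimum at the reactant end of the path. 55.7 kcal/mol up to the saddle point, +30.4 kcal/mol from end to end of the path. At the saddle point C7-C5 measures 2.22 Å (bond order 0.34) and C4-C5 measures 2.07 Å (bond order 0.43). On the mean the two breaking bonds have come 60% of their way at the saddle point; the 333 steps of its class computed alike show a median of 58%, eight of ten between 56% and 60%: this step lies at the upper edge of that span. Of these steps the half with a reaction energy of +28.4 kcal/mol or under has its saddle points at a median of 57%, the other half at 58%: in this class the two halves do not part clearly; this step is of the more uphill half. Three classes computed alike, in the order of their median reaction energies, each with that median and with the median of how far the bonds have come at its saddle points: a 1,3-dipolar cycloaddition of a diazo compound to an alkyne, 233 steps: -44.0 kcal/mol, 27%; a transfer of two hydrogens from an amine borane to a carbonyl group, 97 steps: -15.3 kcal/mol, 38%; this step's class, 333 steps: +28.4 kcal/mol, 58%. This step's reaction energy is better taken from ωB97M-V/def2-TZVP, which on the same geometries gives +25.1 kcal/mol. At ωB97M-V/def2-TZVP the median reaction energy for this step's class would be about +24 kcal/mol in place of +28.4 kcal/mol.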